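`c1ccc([CH:8]=[N+:9]=[N-:7])cc1.COC[CH:3]=[CH2:5]`

Let us walk through this one slowly, with the structures in front of you. Two bonds have to be made: C8-C3 forms, and N7-C5 forms. No bond is broken outright. What else the drawing shows is this: C3-C5, the double bond of the alkene, drops to a single bond, and C8-N9 drops to a single bond as well.

Who are the partners? One is `c1ccc([CH:8]=[N+:9]=[N-:7])cc1`, a phenyl ring carrying the chain C8, N9, N7, with a formal positive charge on N9 and a formal negative charge on N7. The other is `COC[CH:3]=[CH2:5]`, an alkene whose C3 bears the methoxymethyl group and whose C5 is a plain methylene end. The product is `COC[C@@H:3]1[C@H:8](c2ccccc2)[N:9]=[N:7][CH2:5]1`. Trace its ring with your finger: C3, C8, N9, N7, C5 and back to C3. That is a ring of five atoms, with the phenyl group on C8 and the methoxymethyl group on the neighbouring C3. The reacting atoms form a ring of five atoms at the transition state too.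

Now write down what is open. Where on the path does the transition state lie? How high is it? And do the two new bonds change together or one after the other?

We need conventions to go on. For everything that comes, the level is B3LYP-D3(BJ)/def2-SVP in the gas phase and the energies are given in electronic energy, unless something else is named; a barrier is counted from the complex of the two partners. Also, the charges are IAO charges and the bond orders are of Wiberg's kind, in the IAO basis.

Start at the reactant end and look at the two gaps that must close, carbon to carbon on one side, nitrogen to carbon on the other. In the calculation, at 2% of the stretch of the path in which the bonds change the electronic energy at B3LYP-D3(BJ)/def2-SVP in the gas phase is 8.3 kcal/mol above the complex of the two partners, with C8-C3 at 2.71 Å (bond order 0.05), N7-C5 at 2.60 Å (0.06).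

What do you watch next? Keep your eye on the same two distances and their bond orders, and on the energy, until you reach the top of the profile. Where is that top? The computed path shows that the transition state lies at 44% of the stretch of the path in which the bonds change. Look at the molecule there: at 44% of the stretch of the path in which the bonds change the electronic energy at B3LYP-D3(BJ)/def2-SVP in the gas phase is 17.9 kcal/mol above the complex of the two partners, with C8-C3 at 2.27 Å (bond order 0.34), N7-C5 at 2.18 Å (0.35).

So how high is the climb? The path's own level has a barrier in electronic energy above the complex of the two partners at B3LYP-D3(BJ)/def2-SVP in the gas phase that comes to 17.9 kcal/mol. On the same geometry, the second level yields a barrier in electronic energy above the complex of the two partners at ωB97M-V/def2-TZVP//B3LYP-D3(BJ)/def2-SVP in the gas phase that comes to 20.7 kcal/mol.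

That leaves the question of sequence, which you answer by following the two new bonds over the whole stretch. The verdict of the calculation is that along the path C8-C3 and N7-C5 change together.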